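The bonds that have to be made and broken are read from the named atoms of this reaction: `C[CH:6]=[CH2:4].FC(F)(F)[C:5](=[O:1])[O:10][OH:9]>>C[C@@H:6]1[CH2:4][O:9]1.FC(F)(F)[C:5]([OH:1])=[O:10]`. C4-O9 forms, C6-O9 forms and H9-O1 forms. O9-H9 breaks and O9-O10 breaks. As drawn, from left to right, this step is an epoxidation of an alkene by a peracid (the Prilezhaev reaction).

The alkene is propene, `C[CH:6]=[CH2:4]`, and the peracid is trifluoroperacetic acid, `FC(F)(F)[C:5](=[O:1])[O:10][OH:9]`. C4 and C6 are the two carbons of the double bond. C4 is a methylene end with two hydrogens, and C6 carries one hydrogen and the methyl group. In the peracid, C5 is the carbonyl carbon: it carries the trifluoromethyl group, is double-bonded to O1 and is single-bonded to O10. O10 is joined to O9, and O9 carries H9. The trifluoromethyl group therefore stands on the carbon that bears both O1 and O10, and O9 stands two bonds away from C5.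

Three bonds form and two break. O9 passes to the alkene: C4-O9 forms, C6-O9 forms, and C4-C6 drops to a single bond. The epoxide, `C[C@@H]1CO1`, is a three-membered ring of two carbons and one oxygen, and the methyl group stands on one of the ring carbons. In the labelled product, `C[C@@H:6]1[CH2:4][O:9]1`, C6 is drawn with a defined configuration and C4 remains a methylene. On the other side of the reaction, O9-O10 breaks and O9-H9 breaks, while H9-O1 forms. O10-C5 rises to a double bond and C5-O1 drops to a single bond. The two oxygens on C5 thus exchange roles: O1 begins as the carbonyl oxygen and ends as the hydroxyl oxygen, and O10 begins in the peroxy chain and ends as the carbonyl oxygen. The result is trifluoroacetic acid, `FC(F)(F)[C:5]([OH:1])=[O:10]`, with the trifluoromethyl group still on C5.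

The drawings fix the partners of each atom at the two ends of the step, and the structure between those ends is a matter for calculation.

How far a bond has come means the share that it has made of its change in Wiberg bond order between the path's two ends; energies are electronic, at B3LYP-D3(BJ)/def2-SVP, in the gas phase, counted from the complex of the two partners. The barrier comes to 14.3 kcal/mol, the reaction energy to -60.0 kcal/mol. At the saddle point C4-O9 measures 2.13 Å (bond order 0.29), C6-O9 measures 2.13 Å (bond order 0.26), H9-O1 measures 1.72 Å (bond order 0.12), O9-H9 measures 1.00 Å (bond order 0.74) and O9-O10 measures 1.80 Å (bond order 0.54). The 120 steps of its class, computed alike, have a median of 28% for how far the several forming and breaking bonds have come at the saddle point, and eight of ten lie between 23% and 32%; here it is 24% on the mean: this step lies at the lower edge of that span, within a point of its end. Up to a reaction energy of -52.6 kcal/mol, their median, these steps make up the more downhill half, with saddle points at a median of 27%; the other half at 29%: in this class the bonds have come less far at the saddle points of the more downhill steps; this step is of the more downhill half. Three classes computed alike, in the order of their median reaction energies, each with that median and with the median of how far the bonds have come at its saddle points: this step's own class, 120 steps: -52.6 kcal/mol, 28%; 251 steps of the kind a [2+2] cycloaddition of two ketenes to a 4-alkylidene beta-lactone (the diketene type): -30.8 kcal/mol, 33%; 34 steps of the kind a Nazarov cyclisation: -2.8 kcal/mol, 45%. Within 5 points of the median of this step's class: there lie eight of ten or more of its steps, and so much a next step of the class has to allow for; less far the more downhill that next step is.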